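The problem as set concerns a single rearrangement, `C[C:5](O[O:8][CH:2](C)C)=[O:3]>>C[C:5]1([O:3][CH:2](C)C)O[O:8]1`, in which the reactant `C[C:5](=[O:3])O[O:8][CH:2](C)C` gives the one product `C[CH:2](C)[O:3][C:5]1(C)O[O:8]1`. How high is the barrier, and which of the two forming bonds, C5-O8 or C2-O3, is further along at the transition state? On the convention of the answer: what follows is electronic energy at B3LYP-D3/TZVP in the gas phase wherever nothing else is named, with each barrier counted from the reactant as the data set optimised it on its own. The energies are the RGD1 data set's own, at B3LYP-D3/TZVP; the set assigned the saddle point to this reaction with a trained classifier and reports no path followed from it at a DFT level; bond orders and charges are ours, at B3LYP-D3(BJ)/def2-SVP on the data set's geometries.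

The solution begins with the drawn structures. In the reactant, C5 is a carbonyl carbon, double-bonded to O3, and it carries a methyl group and an oxygen that is bonded in turn to O8. O8 holds the isopropyl carbon C2. In the product, C2 sits on O3, and C5 is part of a three-membered ring with O8 and the other peroxide oxygen. Three bonds are therefore redrawn. C5-O8 forms, C2-O3 forms, and C2-O8 breaks. C5-O3 drops to a single bond. The reacting atoms C2, O3, C5 and O8 make up a ring of four atoms at the transition state, and the oxygen-oxygen bond is drawn on both sides.

What would one anticipate from these structures alone? The forecaster reasoned that the secondary carbon with its two methyl groups could carry positive charge while bridging the two oxygens. It reasoned that both contacts of this carbon to oxygen would therefore be stretched. The forecaster thought that the carbonyl carbon would keep part of its double bond, so that the ring closure should be somewhat further along than the alkyl shift yet still short of a full bond. The forecaster judged that the product would lie well above the reactant. It reasoned that the barrier should exceed that reaction energy by a margin, because the four-centre arrangement would be a poor, partly ionic one for the bridging carbon.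

The geometry of the saddle point speaks to the distances: it shows C5-O8 at 1.51 Å and C2-O3 at 2.40 Å and C2-O8 at 2.36 Å at the transition state. For the ring-closing bond, the forecast of 1.85 Å for C5-O8 came out 0.34 Å too long. For the breaking bond, the forecast of 1.95 Å for C2-O8 came out 0.41 Å too short.

The second question of the problem needs bond orders, and bond orders are Wiberg bond orders in the IAO basis and charges are IAO charges, at B3LYP-D3(BJ)/def2-SVP on the data set's geometries. On how far each forming bond has come: C5-O8 has made 75% of its change in bond order at the transition state, and C2-O3 has made 23% of its change in bond order. The breaking bond can be set beside them: C2-O8 has made 73% of its change in bond order. The carbonyl bond is described by C5-O3 with a bond order of 1.44. The charges on the migrating carbon and its two oxygen neighbours are 0.17 e on C2, -0.58 e on O3 and -0.29 e on O8.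

The energies remain. For the balance of the two sides the calculation gives a reaction energy of 21.8 kcal/mol in electronic energy at B3LYP-D3/TZVP in the gas phase (between the molecules of the two sides, each as the data set optimised it on its own). For the forward step it gives a 76.6 kcal/mol barrier in electronic energy at B3LYP-D3/TZVP in the gas phase (above the reactant as the data set optimised it on its own). The way back has a reverse barrier of 54.8 kcal/mol in electronic energy at B3LYP-D3/TZVP in the gas phase (above the product as the data set optimised it on its own). On the height of the barrier, the blind forecast of 48.0 kcal/mol for the barrier in electronic energy at B3LYP-D3/TZVP in the gas phase (above the reactant as the data set optimised it on its own) came out 28.6 kcal/mol too low.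

Answer: a barrier of 76.6 kcal/mol in electronic energy at B3LYP-D3/TZVP in the gas phase (above the reactant as the data set optimised it on its own); C5-O8 further along than C2-O3 at the transition state.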